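Let us start from the drawing, and you read along with me: `CC(C)O[C:3]1=[CH:2][C@H:5]2O[C@@H:8]1[CH:4]=[CH:7]2>>CC(C)O[c:3]1[cH:2][cH:5]o[cH:8]1.[CH:7]#[CH:4]`. The step drawn here, read from left to right, is a retro-Diels-Alder loss of an alkyne from a 7-oxanorbornadiene to a furan.

What sits on the atoms that react? On the left you have a bicyclic skeleton with two bridgeheads, C5 and C8, each bearing one hydrogen. The ring oxygen joins them as a one-atom bridge. Two carbon bridges join them as well, and each of these is drawn with a double bond: C2-C3 and C4-C7. Which of the two carries the substituent? The one made of C2 and C3. The isopropoxy group stands on C3 through its oxygen, and C3 is bonded to the bridgehead C8. C2 bears one hydrogen and is bonded to the bridgehead C5. The other bridge bears one hydrogen on each carbon and nothing else, with C4 bonded to C8 and C7 bonded to C5. Trace the two carbon bridges and the bridgeheads and you have a six-membered ring of carbon; the oxygen bridge closes two five-membered rings with them.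

Now, which bonds have to go? Two bonds break: C5-C7 and C8-C4. Nothing forms between atoms that were unbonded, so every other change is one of bond order. C4-C7 rises to a triple bond, and that pair leaves as acetylene, `C#C`, with one hydrogen on each carbon. And what stays behind? The furan `CC(C)O[c:3]1[cH:2][cH:5]o[cH:8]1`, in which the five-membered ring of C3, C2, C5, C8 and the oxygen stands alone. C5-C2 and C3-C8 gain double-bond character, and C2-C3 drops to a single bond. C5 and C8 now each bear the ring oxygen, one ring carbon and a hydrogen.

Counted from the reactant at its lowest located minimum; in this class one molecule passes through the saddle point; all at B3LYP-D3(BJ)/def2-SVP, geometries and harmonic frequencies too, as an ideal gas at 298.15 K and 1 atm. Added here are the changes in zero-point energy and thermal enthalpy and the entropy term, which is minus the temperature times the change in entropy. A correction of -3.9 kcal/mol leads from 38.8 kcal/mol in electronic energy to 34.9 kcal/mol in free energy. By itself the entropy term is -1.2 kcal/mol: on one molecule's way to the saddle point, translation and nearly all rotation stay as they were. 196 reactions of the class are counted: their median correction is -3.8 kcal/mol, and four of five run from -4.4 kcal/mol to -3.0 kcal/mol; here it lies inside that range. What to try on a further reaction of the class: take off 3.8 kcal/mol, allow a margin of 0.8 kcal/mol; at least four cases in five stayed inside that. 38.8 kcal/mol less 3.8 kcal/mol leaves 35.0 kcal/mol; computed: 34.9 kcal/mol; the gap, 0.1 kcal/mol, lies inside the margin.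

How often such an estimate holds was counted on some computed cases of the class; for further cases it may hold less often.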